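Which bonds have to break and which have to form in `C[C@@H](C=O)[c:8]1[n:1][s:3][c:2](=O)[o:7]1>>C[C@@H](C=O)[C:8]#[N+:1][S-:3].O=[C:2]=[O:7]`: do C8-O7 and S3-C2 both go, and what becomes of the atoms they held?

The step drawn here, read from left to right, is a loss of carbon dioxide from a 1,3,4-oxathiazol-2-one to a nitrile sulfide.

The reactant is a five-membered ring with three different heteroatoms. Its atoms run C8, N1, S3, C2, O7 and back to C8. C2 is a carbonyl carbon: it bears an oxygen outside the ring and is bonded to S3 and O7. C8 bears the ring's substituent, a stereocentre carbon that carries a methyl group, an aldehyde group and a hydrogen.

Yes, both C8-O7 and S3-C2 break, so the ring opens at two places and the molecule comes apart into two. Neither product holds a bond between atoms that stood apart in the ring. One product is carbon dioxide, in which C2 keeps its carbonyl oxygen and holds O7 as well. C2-O7 rises to a double bond. The other product is the open-chain nitrile sulfide. C8-N1, a double bond in the ring, is a triple bond here. S3 ends the chain, bonded to N1 alone, with a formal positive charge on N1 and a formal negative charge on S3.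

Reaction energies are differences between the separate, relaxed molecules of the two sides; both levels are run on one set of geometries, from B3LYP-D3(BJ)/def2-SVP; the comparison is of electronic energies in the gas phase.

For this step the calculation gives a reaction energy of 16.2 kcal/mol at B3LYP-D3(BJ)/def2-SVP and of 13.3 kcal/mol at B3LYP-D3(BJ)/def2-TZVP: the reaction energy shifts by -2.9 kcal/mol.

Among the 261 steps counted for this class, the median shift is -2.9 kcal/mol, with eight of ten between -3.2 kcal/mol and -2.2 kcal/mol; this step, one of those counted, lies inside that span.

For a further step of this class, its reaction energy at B3LYP-D3(BJ)/def2-SVP less 2.9 kcal/mol stands for the one at B3LYP-D3(BJ)/def2-TZVP, with a margin of 0.7 kcal/mol (how far that span reaches from its median); it is the shift's spread that the margin measures: how near either level comes to the true value is another matter.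

On this step 16.2 kcal/mol less 2.9 kcal/mol gives 13.3 kcal/mol, which is the value computed at B3LYP-D3(BJ)/def2-TZVP to the tenth.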